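The forecaster saw two drawn structures, the list of bonds that change, and the shape asked for; it saw no computed length, charge or energy. The reactant `NC(=O)c1c[c:10]([O:2][CH2:3][CH:5]=[CH2:11])[cH:6][cH:9][cH:7]1` is an allyl aryl ether with a primary amide group on the ring. The product `NC(=O)C1=C[C:10](=[O:2])[C@H:6]([CH2:11][CH:5]=[CH2:3])[CH:9]=[CH:7]1` is a cyclohexadienone that carries the allyl group on a ring carbon next to the new carbonyl group. Reading the labels, O2-C3 breaks and C6-C11 forms. The atoms O2, C3, C5, C11, C6 and C10 make up the six-membered ring of the transition state, which here has the boat shape. The amide group stands on the ring carbon opposite C6, and that carbon is joined to C7.

The forecaster reasoned that the barrier should be intrinsically high because the benzene ring gives up its cyclic conjugation on the way to the dienone. It thought that this conjugation would return only in a later tautomerisation outside this step. The forecaster judged that the amide group would do little to the barrier in either direction. It reasoned that the boat should suffer from eclipsing and from poorer overlap than a chair, so that the boat path was expected to lie above the chair path. For the geometry, the forecaster pictured a saddle point with the carbon-oxygen bond considerably stretched, and it thought that the carbon-carbon bond would still be long there. The forecaster argued that the ring's reluctance to be disturbed should hold back the making of the new bond. Weighing breaking against making, the forecaster concluded that the transition state would be central.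

The geometry comes before the energies. The ether bond starts from an O2-C3 distance of 1.42 Å at the reactant end of the path, and the optimised saddle point has an O2-C3 distance of 2.22 Å at the transition state. The forecast of 1.92 Å for O2-C3 is 0.30 Å shorter than the calculated value. The new bond is found with a C6-C11 distance of 2.26 Å, on its way to a C6-C11 distance of 1.57 Å at the product end of the path. On this second length, the blind forecast of 2.20 Å for C6-C11 at the transition state is 0.06 Å shorter than the calculated value and counts as a hit.

How far each bond has come is a matter of bond orders; the charges are IAO charges and the bond orders are of Wiberg's kind, in the IAO basis, at B3LYP-D3(BJ)/def2-SVP. The calculation finds an O2-C3 bond order of 0.24 at the transition state and a C6-C11 bond order of 0.35. In terms of progress, O2-C3 stands at 75% of its change in bond order, while C6-C11 stands at 37% of its change in bond order. At the transition state, O2-C3 is further along than C6-C11. Around the six-membered ring the allyl part shows a C3-C5 bond order of 1.55 at the transition state and a C5-C11 bond order of 1.42, and the carbonyl in the making shows a C10-O2 bond order of 1.47. The oxygen carries -0.33 e on O2 at the reactant end of the path and -0.46 e on O2 at the transition state. The two forming and breaking bonds have made 56% of their change in bond order on average. As to where the saddle point lies along the path, the blind forecast that the transition state would be central holds: the saddle point is central.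

What remains is the height of the climb. For what follows, energies are given in free energy (harmonic, 1 M) at ωB97M-V/def2-TZVP//B3LYP-D3(BJ)/def2-SVP in the gas phase, unless something else is named, and a barrier is counted from the reactant at its lowest located minimum. The step ends with a reaction energy in free energy (harmonic, 1 M) between the separate, relaxed molecules of the two sides at ωB97M-V/def2-TZVP//B3LYP-D3(BJ)/def2-SVP in the gas phase that comes to 8.8 kcal/mol. The boat saddle point stands at a barrier in free energy (harmonic, 1 M) above the reactant at its lowest located minimum at ωB97M-V/def2-TZVP//B3LYP-D3(BJ)/def2-SVP in the gas phase that comes to 44.2 kcal/mol. The blind forecast of 36.0 kcal/mol for the barrier in free energy (harmonic, 1 M) above the reactant at its lowest located minimum at ωB97M-V/def2-TZVP//B3LYP-D3(BJ)/def2-SVP in the gas phase lies 8.2 kcal/mol under the calculated value.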